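The forecaster could see two drawn molecules, the product, and the list of bonds that change. It could see no energy, no length and no bond order from any calculation.

What do the drawings show? Partner A is `COC(=O)[C:1](C#N)=[N+:3]=[N-:8]`, which bears C1, N3 and N8, and partner B is `[CH2:2]=[CH:7][N+](=O)[O-]`, which bears C2 and C7. In partner A the carbon C1 bears a methyl ester group and a cyano group, and it is joined through N3 to the terminal nitrogen N8. In partner B the carbon C7 bears the nitro group, and C2 is a methylene end. In the product C1-C7 is a new bond and N8-C2 is a new bond, so a ring closes. That ring holds C1, N3, N8, C2 and C7.

How high would the barrier be? The forecaster reasoned that the ester group and the cyano group pull electron density away from C1. It reasoned that the nitro group does the same to the alkene. Two partners of that sort should interact only weakly in either direction, so the forecaster expected a barrier above that of an ordinary diazoalkane adding to a simple alkene. The forecaster argued further that C7 is the less electrophilic end of the alkene, so a polar lowering of the barrier should be largely absent.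

How long would the two forming bonds be at the saddle point? The forecaster thought that C1-C7 joins two heavily substituted carbons and should stay the longer one. It reasoned that N8 and the methylene carbon C2 carry nothing in the way, so that N8-C2 should be somewhat shorter.

Where on the path would the saddle point lie? The forecaster judged that with both partners deactivated it should be central.

Now to the computed geometry. The path runs in one stage, and at the saddle point the reacting atoms form a ring of five atoms, with the ester carbonyl group s-cis to the C1-N3 double bond. The carbon-carbon contact comes first: the optimised structure has C1-C7 at 2.25 Å at the transition state, against C1-C7 at 1.55 Å at the product end of the path. The blind forecast of 2.40 Å for C1-C7 at the transition state was 0.15 Å too long, which counts as a hit.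

Next the nitrogen-carbon contact. The same structure shows N8-C2 at 2.00 Å, to be set beside N8-C2 at 1.47 Å at the product end of the path. On this distance, the blind forecast of 2.20 Å for N8-C2 at the transition state was 0.20 Å too long.

How far have the bonds changed? A word on definitions: the charges are IAO charges and the bond orders are of Wiberg's kind, in the IAO basis, at B3LYP-D3(BJ)/def2-SVP. By this count C1-C7 has covered 35% of the way to its product bond order at the transition state, and N8-C2 has covered 46% of the way to its product bond order. The two forming bonds have made 40% of their change in bond order on average, with a synchronicity of 0.86 at the transition state. As for the place of the saddle point, the blind forecast that the transition state would be central holds: the saddle point is central.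

How much charge passes between the molecules? In the calculation partner A has given up 0.04 e of charge at the transition state, and partner B has taken up 0.04 e of charge at the transition state.

What do the frontier orbitals say about the two directions of interaction? The gap from the HOMO of partner B to the LUMO of partner A at B3LYP-D3(BJ)/def2-SVP, 5.3 eV, is larger than the gap from the HOMO of partner A to the LUMO of partner B at B3LYP-D3(BJ)/def2-SVP, 4.7 eV.

What remains is the energy. The convention is this: barriers are counted from the separated molecules; unless something else is named they are given in electronic energy, in the gas phase, at ωB97M-V/def2-TZVP//B3LYP-D3(BJ)/def2-SVP. The split of the climb at the level of the geometry is available: the 26.0 kcal/mol of electronic energy to distort partner A, the 9.7 kcal/mol of electronic energy to distort partner B and the electronic interaction energy of -19.9 kcal/mol between them add up to the barrier of 15.8 kcal/mol in electronic energy above the separated molecules at B3LYP-D3(BJ)/def2-SVP in the gas phase. Across the whole step the calculation finds a reaction energy of -25.1 kcal/mol in electronic energy between the separate, relaxed molecules of the two sides at ωB97M-V/def2-TZVP//B3LYP-D3(BJ)/def2-SVP in the gas phase. The climb itself comes out as a barrier in electronic energy above the separated molecules at ωB97M-V/def2-TZVP//B3LYP-D3(BJ)/def2-SVP in the gas phase that comes to 20.6 kcal/mol. The blind forecast of 23.0 kcal/mol for the barrier in electronic energy above the separated molecules at ωB97M-V/def2-TZVP//B3LYP-D3(BJ)/def2-SVP in the gas phase was 2.4 kcal/mol too high.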